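`F[B-:5](F)([CH2:9][CH:4]=[CH2:8])[N+:2](CC1CC1)=[CH2:6]`

The bonds to be made and broken are C8-C6 and C9-B5, in `F[B-:5](F)([CH2:9][CH:4]=[CH2:8])[N+:2](CC1CC1)=[CH2:6]>>F[B:5](F)[N:2](CC1CC1)[CH2:6][CH2:8][CH:4]=[CH2:9]`. The step drawn here, read from left to right, is a transfer of the allyl group from boron to the imine carbon within the adduct of an allylborane with an imine, over a ring of six, giving an aminoborane. In the reactant, `[CH2:8]=[CH:4][CH2:9][B-:5](F)(F)[N+:2](=[CH2:6])CC1CC1`, boron B5 carries a formal negative charge and bears two fluorine atoms, the allyl group through its methylene end C9, and the nitrogen N2. N2 carries a formal positive charge; it bears the cyclopropylmethyl group and is joined by a double bond to the methylene carbon C6. Within the allyl group, C9 is singly bonded to C4, and C4 is doubly bonded to the terminal methylene carbon C8. In the step, C8-C6 forms and C9-B5 breaks. N2-C6 drops to a single bond, C8-C4 drops to a single bond, and C4-C9 rises to a double bond. At the saddle point the reacting atoms B5, N2, C6, C8, C4 and C9 form a ring of six in a chair shape. In the product, `[CH2:9]=[CH:4][CH2:8][CH2:6][N:2](CC1CC1)[B:5](F)F`, no atom bears a formal charge; B5 has three neighbours, the two fluorine atoms and N2, and N2 carries a butenyl chain through C6. Counted from the reactant at its lowest located minimum: electronic energies, gas phase, geometries from B3LYP-D3(BJ)/def2-SVP throughout. This step's barrier is 5.6 kcal/mol at B3LYP-D3(BJ)/def2-SVP and 6.9 kcal/mol at B3LYP-D3(BJ)/def2-TZVP: it moves by +1.3 kcal/mol. Computed alike, 192 steps of its class show a median move of +1.4 kcal/mol; eight of ten of those steps lie between +1.0 kcal/mol and +1.9 kcal/mol: this step lies inside that span. Take the barrier at B3LYP-D3(BJ)/def2-SVP of a next step computed alike and add the median of its class; the barrier at B3LYP-D3(BJ)/def2-TZVP should lie within 0.5 kcal/mol of that: for eight of ten or more of the counted steps the allowance was enough. Before anything is added, this step's two barriers stand 1.3 kcal/mol apart; the sum with the median, 7.0 kcal/mol, is 0.1 kcal/mol off, within the allowance. The 192 steps counted include this step.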